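`C/[C:3]([CH3:6])=[CH:1]/[CH:9]=[CH:10]\[CH:7]=[CH:4]\F`

Two bonds to hydrogen have to change, H6-C6 and H6-C4, and you can read them off the reaction as drawn: `C/[C:3]([CH3:6])=[CH:1]/[CH:9]=[CH:10]\[CH:7]=[CH:4]\F>>C[C:3](=[CH2:6])/[CH:1]=[CH:9]\[CH:10]=[CH:7]/[CH2:4]F`. As drawn, from left to right, this step is a [1,7]-sigmatropic hydrogen shift.

What do you have on the left? An open chain of seven carbon atoms, in the order C6, C3, C1, C9, C10, C7, C4, with three double bonds alternating with single ones: C3-C1, C9-C10 and C7-C4. At one end stands C6, a methyl group that carries H6. Its neighbour C3 bears another methyl group, unlabelled, and no hydrogen. At the other end stands C4, which bears one fluorine and one hydrogen. C1, C9, C10 and C7 each bear one hydrogen. The central C9-C10 double bond is drawn cis, and C6 is drawn cis to C9 across the C3-C1 double bond. No atom carries a formal charge on either side, and the step takes one molecule to one molecule.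

Which bonds must change? H6-C6 breaks, and H6-C4 forms as a new bond at the far end of the chain. How far does the change reach between those two ends? All six carbon-carbon bonds from C6 to C4 take part. C6-C3 rises to a double bond, and C3-C1 drops to a single bond. Then C1-C9 rises to a double bond, and C9-C10 drops to a single bond. Then C10-C7 rises to a double bond, and C7-C4 drops to a single bond.

What is new in the product, `[CH2:6]=[C:3](C)/[CH:1]=[CH:9]\[CH:10]=[CH:7]/[CH2:4]F`? C6 is now a methylene end, and C4 is a saturated carbon bearing fluorine and two hydrogens, the former H6 among them. Its C1-C9 and C10-C7 double bonds are both drawn cis.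

Both barriers count from the reactant at its lowest located minimum, at B3LYP-D3(BJ)/def2-SVP, with geometries and harmonic frequencies of that level, as an ideal gas at 298.15 K and 1 atm; in this class one molecule passes through the saddle point. A Gibbs free energy of activation adds to the electronic barrier the changes in zero-point energy, thermal enthalpy and, times minus the temperature, entropy. The barrier goes from 26.6 kcal/mol in electronic energy to 25.4 kcal/mol in free energy: by -1.2 kcal/mol. 333 reactions of the class are counted: their median correction is -0.6 kcal/mol, and four of five run from -1.4 kcal/mol to 0.0 kcal/mol; here it lies inside that range. For a further reaction of the class: its electronic barrier less 0.6 kcal/mol, margin 0.8 kcal/mol: enough in at least four of five counted reactions. Here: 26.6 kcal/mol less 0.6 kcal/mol leaves 26.0 kcal/mol, against 25.4 kcal/mol computed: 0.6 kcal/mol apart, inside the margin.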